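I look at the drawing: `O=C1CC[N+:5](=[CH2:3])[N-:8]1.CC(=O)OCC[C:6]#[CH:4]>>CC(=O)OCC[C:6]1=[CH:4][N:8]2C(=O)CC[N:5]2[CH2:3]1`. The forecaster thought at once of one class of reaction. The step drawn here, read from left to right, is a 1,3-dipolar cycloaddition of an azomethine imine to an alkyne. I name the players next. Partner A is `[CH2:3]=[N+:5]1CCC(=O)[N-:8]1`, which bears C3, N5 and N8, and partner B is `[CH:4]#[C:6]CCOC(C)=O`, which bears C4 and C6.

I read partner A. It is a five-membered ring. N5 carries the formal positive charge and N8 the formal negative charge. C3 is a methylene end, double-bonded to N5. N8 is bonded to the carbonyl carbon of the ring. I read partner B. It is a terminal alkyne. C4 carries the alkyne hydrogen. C6 carries a two-carbon chain that ends in the ester group. I commit to the bond changes now. Two bonds form: C3-C6 and N8-C4. C3-N5 drops to a single bond. C6-C4 goes from triple to double in the drawing. N5 and N8 stay bonded to each other. The drawn product has two five-membered rings that share a bond.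

Now I follow the forecaster. It reasoned that partner B was an unactivated alkyne, with only an alkyl tether and a remote ester group. It reasoned that the cost of organising two partners would count against the step. The forecaster expected a free-energy barrier above the complex that included that cost, and it guessed a firm figure for that barrier. The forecaster mistook C3 for the more nucleophilic end of partner A; in an azomethine imine that end is the terminal nitrogen, here N8. It expected C3-C6 to be the shorter forming bond at the transition state, and it guessed a firm length for each. The forecaster assumed a concerted step that was only moderately exergonic. It expected a central transition state, midway between reactants and product.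

I turn to the calculation. The path has a single stage. Its saddle point has a single imaginary frequency of 421i cm-1. I start with the carbon-carbon contact and find C3-C6 at 2.18 Å at the transition state. The forecast of 2.20 Å for C3-C6 proved 0.02 Å too long, which counts as a hit. I move to the contact at nitrogen and find N8-C4 at 2.21 Å. The forecast of 2.35 Å for N8-C4 proved 0.14 Å too long, which counts as a hit. The new ring closes with C3-C6 at 1.52 Å at the product end of the path and N8-C4 at 1.39 Å.

I want the orbitals of each partner in front of me. Partner A has the HOMO of partner A at -6.2 eV at B3LYP-D3(BJ)/def2-SVP and the LUMO of partner A at -1.7 eV at B3LYP-D3(BJ)/def2-SVP. Partner B has the HOMO of partner B at -7.5 eV at B3LYP-D3(BJ)/def2-SVP and the LUMO of partner B at 0.0 eV at B3LYP-D3(BJ)/def2-SVP. Which pairing lies closer? The gap from the HOMO of partner B to the LUMO of partner A at B3LYP-D3(BJ)/def2-SVP, 5.8 eV, is smaller than the gap from the HOMO of partner A to the LUMO of partner B at B3LYP-D3(BJ)/def2-SVP, 6.3 eV.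

Now I ask what the climb costs. Unless something else is named, an energy here is a free energy (harmonic, 1 M) at ωB97M-V/def2-TZVP on geometries from B3LYP-D3(BJ)/def2-SVP in the gas phase and a barrier is counted from the complex of the two partners. I go through the methods one by one. Level after level on the same structures (the saddle point and the minima on both sides, from B3LYP-D3(BJ)/def2-SVP), the barrier in free energy (harmonic, 1 M) above the complex of the two partners in the gas phase reads 19.0 kcal/mol at B3LYP-D3(BJ)/def2-SVP, 21.6 kcal/mol at M06-2X/def2-TZVP, 22.0 kcal/mol at ωB97X-D/6-311+G(d,p), 20.4 kcal/mol at ωB97X-D/def2-SVP and 20.9 kcal/mol at ωB97M-V/def2-TZVP. The blind forecast of 25.0 kcal/mol for the barrier in free energy (harmonic, 1 M) above the complex of the two partners at ωB97M-V/def2-TZVP//B3LYP-D3(BJ)/def2-SVP in the gas phase proved 4.1 kcal/mol too high. The step ends with a -43.9 kcal/mol reaction energy between the minima at the two ends of the path, in free energy (harmonic, 1 M) at ωB97M-V/def2-TZVP//B3LYP-D3(BJ)/def2-SVP in the gas phase.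

One question remains: the look of the saddle point. The bond orders are of Wiberg's kind, in the IAO basis and the charges are IAO charges, at B3LYP-D3(BJ)/def2-SVP. I check the new bonds and find C3-C6 with a bond order of 0.34 at the transition state and N8-C4 with a bond order of 0.29. I check the old bonds and find C3-N5 with a bond order of 1.39 and C6-C4 with a bond order of 2.49. Charge comes next. Partner A has given up 0.03 e of charge at the transition state, and partner B has taken up 0.03 e of charge at the transition state. I want the progress of each new bond as a percentage. C3-C6 has made 34% of its change in bond order at the transition state, and N8-C4 has made 27% of its change in bond order. The imaginary mode gives its own split. C3-C6 makes up 69% of the stretching of the two forming bonds in the imaginary mode, and N8-C4 makes up 31% of the stretching of the two forming bonds in the imaginary mode. I put the pair on one scale. The two forming bonds have made 31% of their change in bond order on average at the transition state, with a synchronicity of 0.88 at the transition state. The blind forecast that the transition state would be central does not hold: the transition state is early.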